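`CS(=O)(=O)/[CH:4]=[CH:9]/[CH:2]=[CH2:8].C=C[CH:6]=[O:1]`

Six atoms make up the ring in which the bonds change: C4, C9, C2 and C8 of the diene, and C6 and O1 of the aldehyde. The whole reaction is drawn as `CS(=O)(=O)/[CH:4]=[CH:9]/[CH:2]=[CH2:8].C=C[CH:6]=[O:1]>>C=C[C@H:6]1[CH2:8][CH:2]=[CH:9][C@@H:4](S(C)(=O)=O)[O:1]1`. The diene, `CS(=O)(=O)/[CH:4]=[CH:9]/[CH:2]=[CH2:8]`, is an open chain of four carbons, in which C4 and C9 share one double bond and C2 and C8 share the other. Its end atom C8 is a methylene end that carries hydrogens alone. Its other end atom, C4, carries one hydrogen and a methylsulfonyl group, attached through sulfur. The inner atoms C9 and C2 carry one hydrogen each. The aldehyde, `C=C[CH:6]=[O:1]`, is acrolein: O1 is the carbonyl oxygen, and the carbonyl carbon C6 carries one hydrogen and a vinyl group. The two molecules are joined end to end along the endo approach. C8-C6 forms as a new carbon-carbon bond, and C4-O1 forms as a new carbon-oxygen bond. C6-O1 drops to a single bond. C8-C2 drops to a single bond. C9-C4 drops to a single bond. C2-C9 rises to a double bond. The product is `C=C[C@H:6]1[CH2:8][CH:2]=[CH:9][C@@H:4](S(C)(=O)=O)[O:1]1`, a six-membered ring with one oxygen, whose atoms run in the order O1, C4, C9, C2, C8, C6. The methylsulfonyl group stays on C4, which lies between O1 and C9. The vinyl group stays on C6, which lies between O1 and C8, and it keeps its own double bond. Both substituted ring carbons are therefore neighbours of the ring oxygen, and both are stereocentres as drawn. C8 is a ring methylene between C2 and C6.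
For this reaction's class there is a card, counted over 33 reactions that we computed ourselves; as drawn, each is a hetero-Diels-Alder reaction of a diene with a heterodienophile, and each has a path that joins its two ends; all of them are computed here along the path that takes the endo approach, and pair butadiene or a 1-substituted open-chain diene with an aliphatic aldehyde. The level is ωB97M-V/def2-TZVP//B3LYP-D3(BJ)/def2-SVP in the gas phase, the energies are electronic, and a barrier counts from the separated molecules. The card's barriers have a median of 26.2 kcal/mol; eight of ten lie between 22.6 kcal/mol and 29.4 kcal/mol. As an estimate for a member left out, the median of the others has a mean absolute error of 2.4 kcal/mol; for 55% of the members it lies within two kcal/mol. For this reaction the estimate, the median of the other members, is 26.4 kcal/mol. The calculation gives a barrier of 25.8 kcal/mol. Against the card's middle eight tenths this barrier lies inside the span. The estimate missed by 0.6 kcal/mol, too high; that is smaller than the card's mean error of 2.4 kcal/mol. At the saddle point, C8-C6: between 1.99 Å and 2.15 Å in eight of ten of the card's reactions, 2.06 Å by the card's estimate, 2.08 Å in the calculation; C4-O1: between 1.87 Å and 2.05 Å in eight of ten of the card's reactions, 1.98 Å by the card's estimate, 1.93 Å in the calculation. As judged by how far its bonds have changed, the saddle point is central.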